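`Fc1ccc([C@@H:3]([CH:5]=[CH2:2])[O:1][C:9](C(Cl)(Cl)Cl)=[NH:8])cc1`

What do people mean by "the barrier" of this step, when I keep meeting different numbers for one and the same saddle point?

Look at the ring of six atoms in which the bonds change, O1, C3, C5, C2, N8 and C9, in the step as drawn: `Fc1ccc([C@@H:3]([CH:5]=[CH2:2])[O:1][C:9](C(Cl)(Cl)Cl)=[NH:8])cc1>>Fc1ccc(/[CH:3]=[CH:5]\[CH2:2][NH:8][C:9](C(Cl)(Cl)Cl)=[O:1])cc1`. As drawn, from left to right, this step is a [3,3]-sigmatropic rearrangement of an allylic imidate to an amide (the Overman type). Now walk around that ring with your finger. N8-C2 forms and O1-C3 breaks. C9-O1 rises to a double bond and N8-C9 drops to a single bond. Along the carbon chain, C3-C5 rises to a double bond and C5-C2 drops to a single bond. The fluorophenyl group stays on C3 and the trichloromethyl group stays on C9. In the calculation, the six atoms of the ring lie at the saddle point roughly as in the chair form of cyclohexane, not as in its boat form.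

That is one saddle point, and your question now splits into parts. From which starting point is its height counted? What do different levels of theory give on the same geometries? What happens to the number when a continuum solvent surrounds the molecule?

Before any number, we have to fix a convention. What follows is electronic energy at ωB97M-V/def2-TZVP on geometries from B3LYP-D3(BJ)/def2-SVP in the gas phase wherever nothing else is named, with each barrier counted from the reactant at its lowest located minimum. On that footing, the step has a barrier of 34.8 kcal/mol in electronic energy above the reactant at its lowest located minimum at ωB97M-V/def2-TZVP//B3LYP-D3(BJ)/def2-SVP in the gas phase.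

Take the starting point next. The step begins from one molecule, so the count needs some form of that molecule as its zero. The minimum at the reactant end of the path is a starting point of its own. From there, the same saddle point has a barrier of 34.1 kcal/mol in electronic energy above the minimum at the reactant end of the path at ωB97M-V/def2-TZVP//B3LYP-D3(BJ)/def2-SVP in the gas phase.

Now hold the geometries still and change the level. The barrier in electronic energy above the reactant at its lowest located minimum in the gas phase, always with the saddle point and the minima on both sides as optimised at B3LYP-D3(BJ)/def2-SVP, comes to 26.7 kcal/mol at B3LYP-D3(BJ)/def2-SVP, 32.0 kcal/mol at B3LYP/6-31G(d), 25.3 kcal/mol at B3LYP-D3(BJ)/6-31G(d), 34.9 kcal/mol at ωB97X-D/def2-TZVP and 34.8 kcal/mol at ωB97M-V/def2-TZVP. Each of these can also be read as a shift from the level that produced the geometries, taken one at a time. First, set against B3LYP-D3(BJ)/def2-SVP, B3LYP/6-31G(d)//B3LYP-D3(BJ)/def2-SVP raises the barrier, counted from the reactant at its lowest located minimum, by 5.3 kcal/mol, both in electronic energy in the gas phase. Second, set against B3LYP-D3(BJ)/def2-SVP, B3LYP-D3(BJ)/6-31G(d)//B3LYP-D3(BJ)/def2-SVP lowers the barrier, counted from the reactant at its lowest located minimum, by 1.4 kcal/mol, both in electronic energy in the gas phase. Third, set against B3LYP-D3(BJ)/def2-SVP, ωB97X-D/def2-TZVP//B3LYP-D3(BJ)/def2-SVP raises the barrier, counted from the reactant at its lowest located minimum, by 8.2 kcal/mol, both in electronic energy in the gas phase.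

The medium comes last, with two continuum treatments of one solvent. For the first of them, going from the gas phase to a conductor-like polarizable continuum model of acetonitrile at B3LYP-D3(BJ)/def2-SVP, in electronic energy, lowers the barrier, counted from the reactant at its lowest located minimum, by 1.9 kcal/mol. For the second, going from the gas phase to the SMD (solvation model based on density) continuum model of acetonitrile at B3LYP-D3(BJ)/def2-SVP, in electronic energy, lowers the barrier, counted from the reactant at its lowest located minimum, by 2.1 kcal/mol.

And where does the step lead, once the ring has opened again into the amide? The step has a -18.4 kcal/mol reaction energy in electronic energy between the minima at the two ends of the path at ωB97M-V/def2-TZVP//B3LYP-D3(BJ)/def2-SVP in the gas phase. It also has a -22.7 kcal/mol reaction energy in electronic energy between the minima at the two ends of the path at B3LYP-D3(BJ)/def2-SVP in the gas phase.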